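What happens to the boron group on this ring, and how high is the barrier for that step?

Take the reaction as drawn, `CO[B:7](OC)[C@@H:3]1[CH:1]=[CH:9][C:2](c2ccco2)=[CH:4]1>>CO[B:7](OC)[C@H:1]1[CH:3]=[CH:4][C:2](c2ccco2)=[CH:9]1`. The reacting carbon C3 carries B7, a boron atom with two methoxy groups, and one hydrogen. As drawn, from left to right, this step is a [1,5]-sigmatropic shift of a boryl group around a cyclopentadiene ring. The two sides of this step are mirror images of one molecule, which a drawing without stereo marks does not show: the step is degenerate.

The reactant is built on a five-membered carbon ring in which C3 is the one saturated member. The ring neighbours of C3 are C1 and C4, each with one hydrogen. C1 is double-bonded to C9, which has one hydrogen as well, and C4 is double-bonded to C2. C2 is joined to C9 by a single bond and carries a furan ring, attached through the furan carbon next to its oxygen. Boron has three neighbours here, C3 and the two methoxy oxygens.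

Across the step, the B7-C3 bond breaks and the B7-C1 bond forms. In the ring, C1-C9 drops to a single bond and C2-C4 drops to a single bond. C3-C4 rises to a double bond, and C9-C2 rises to a double bond. What is new in the product is C1 as the saturated ring carbon, bearing B7 and one hydrogen, with C3 now a double-bonded ring carbon.

Electronic energies in the gas phase, barriers from the reactant at its lowest located minimum; both levels on geometries from B3LYP-D3(BJ)/def2-SVP. The barrier of this step: 14.5 kcal/mol at M06-2X/def2-TZVP; 15.8 kcal/mol at ωB97M-V/def2-TZVP; the move, +1.3 kcal/mol. Eight of ten of the 61 steps of its class computed alike show a move between 0.0 kcal/mol and +1.3 kcal/mol, with a median of +0.7 kcal/mol: this step lies at the upper edge of that span. With the median of the class added, the barrier at M06-2X/def2-TZVP met the one at ωB97M-V/def2-TZVP within 0.7 kcal/mol in eight of ten or more of the counted steps; the same sum and allowance serve for a next step computed alike. 1.3 kcal/mol is this step's miss with nothing added, 0.6 kcal/mol its miss with the median added (14.5 kcal/mol gives 15.2 kcal/mol, against 15.8 kcal/mol at ωB97M-V/def2-TZVP); the second is within the allowance. None of the 61 steps counted is this step.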